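Start with the groups that sit on or next to the reacting atoms, as drawn in `CC(C)[C:9](=[O:6])[CH:2]=[C:5]=[O:4].CS(=O)(=O)/[N:3]=[CH:8]/C>>CC(C)[C:9]1=[CH:2][C:5](=[O:4])[N:3](S(C)(=O)=O)[C@@H:8](C)[O:6]1`. As drawn, from left to right, this step is a [4+2] cycloaddition of an alpha-oxoketene with an imine to a 2,3-dihydro-1,3-oxazin-4-one.

On the left stands the alpha-oxoketene `CC(C)[C:9](=[O:6])[CH:2]=[C:5]=[O:4]`. Its ketone carbon C9 carries an isopropyl group and has a double bond to O6. A single bond joins C9 to C2, a carbon with one hydrogen, and C2 has a double bond to the ketene carbon C5, which has a second double bond to O4. Beside it stands the imine `CS(=O)(=O)/[N:3]=[CH:8]/C`. Its nitrogen N3 carries a methanesulfonyl group and has a double bond to C8, and C8 carries a methyl group and one hydrogen.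

On the right stands a single molecule, `CC(C)[C:9]1=[CH:2][C:5](=[O:4])[N:3](S(C)(=O)=O)[C@@H:8](C)[O:6]1`. The ring of this product has six atoms.

Two bonds form between the partners. O6-C8 is a new bond from the ketone oxygen to the imine carbon, and C5-N3 is a new bond from the ketene carbon to the imine nitrogen. C9-O6 drops to a single bond. C2-C5 drops to a single bond. C8-N3 drops to a single bond. C9-C2 rises to a double bond.

In the product, C8 is bonded to O6 and N3 and keeps its methyl group and hydrogen, and it is drawn as a stereocentre with one configuration. N3 is bonded to C5, C8 and the sulfur of the methanesulfonyl group. C5 is a carbonyl carbon, and C9 holds the isopropyl group on the ring.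

A reaction energy is the difference between the separate, relaxed molecules of the two sides; the comparison is of electronic energies in the gas phase; both levels are run on one set of geometries, from B3LYP-D3(BJ)/def2-SVP. The reaction energy of this step is -40.2 kcal/mol at B3LYP-D3(BJ)/def2-SVP, -28.8 kcal/mol at B3LYP-D3(BJ)/def2-TZVP: the reaction energy shifts by +11.4 kcal/mol. In this class, with 40 steps counted, the median shift is +11.1 kcal/mol, with eight of ten between +8.6 kcal/mol and +12.3 kcal/mol; this step, one of those counted, lies inside that span. For a further step of this class, the class's rule gives that step's reaction energy at B3LYP-D3(BJ)/def2-TZVP as the one at B3LYP-D3(BJ)/def2-SVP plus 11.1 kcal/mol, with a margin of 2.5 kcal/mol (how far that span reaches from its median); the margin is on the shift between the two levels alone, not on how accurate either level is. On this step: -40.2 kcal/mol plus 11.1 kcal/mol gives -29.1 kcal/mol, against -28.8 kcal/mol at B3LYP-D3(BJ)/def2-TZVP; the difference, 0.3 kcal/mol, is inside the margin.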